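The reactant `O=C1CC[N+:6](=[CH2:5])[N-:4]1` is a five-membered ring with a carbonyl group. N4 bears a formal negative charge and stands next to the carbonyl carbon. Its ring neighbour N6 bears a formal positive charge and holds the methylene carbon C5 by a double bond. The partner `FC(F)[C:7]#[CH:1]` has a triple bond between C7, which carries the difluoromethyl group, and C1, which carries a hydrogen atom. The two ends of the triple bond are different, and C5 and N4 must each bond to one of them. Two paths start from this pair. On the substituted carbon at carbon path, `O=C1CC[N+:6](=[CH2:5])[N-:4]1.FC(F)[C:7]#[CH:1]>>O=C1CC[N:6]2[CH2:5][C:7](C(F)F)=[CH:1][N:4]12`, C5-C7 and N4-C1 form. On the substituted carbon at nitrogen path, `O=C1CC[N+:6](=[CH2:5])[N-:4]1.FC(F)[C:7]#[CH:1]>>O=C1CC[N:6]2[CH2:5][CH:1]=[C:7](C(F)F)[N:4]12`, C5-C1 and N4-C7 form. On each path C5-N6 drops to a single bond and C1-C7 drops to a double bond, and both products keep the carbonyl group and the difluoromethyl group.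

The forecaster reasoned that the difluoromethyl group would polarize the empty orbital of the alkyne toward C1. It reasoned that N4 would be the more nucleophilic end of the ring partner and that C5 would be the more electrophilic end. The forecaster expected that N4 would pair with C1 and C5 with C7. It argued that the difluoromethyl group would also cost less beside the bare methylene C5 than beside N4 on the ring with the carbonyl. The forecaster expected that the substituted carbon at carbon path would have the lower barrier. The forecaster guessed a value for the gap as well.

Energies are given in electronic energy at ωB97M-V/def2-TZVP//B3LYP-D3(BJ)/def2-SVP in the gas phase and a barrier is counted from the separated molecules, unless something else is named. On the order of the two barriers, the blind forecast that the substituted carbon at carbon path would have the lower barrier holds: the barrier in electronic energy above the separated molecules at ωB97M-V/def2-TZVP//B3LYP-D3(BJ)/def2-SVP in the gas phase on the substituted carbon at carbon path, 4.3 kcal/mol, is lower than that on the substituted carbon at nitrogen path, 5.9 kcal/mol. The size of the gap comes next: the blind forecast of 2.5 kcal/mol for the gap by which the substituted carbon at carbon path would lie below the other, both barriers taken in electronic energy above the separated molecules at ωB97M-V/def2-TZVP//B3LYP-D3(BJ)/def2-SVP in the gas phase, came out 0.9 kcal/mol too large, which counts as a hit. In the calculation, the barrier in electronic energy above the separated molecules at ωB97M-V/def2-TZVP//B3LYP-D3(BJ)/def2-SVP in the gas phase of the substituted carbon at carbon path lies 1.6 kcal/mol below that of the substituted carbon at nitrogen path, and the substituted carbon at carbon path is favoured over the substituted carbon at nitrogen path, of the paths computed.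

The two transition states can now be set side by side. For this comparison, by bond order is meant the Wiberg bond order in the IAO basis, by charge the IAO charge, at B3LYP-D3(BJ)/def2-SVP. Along the reaction coordinate, the transition state is early in both paths. The two paths are about the same in the mean share of their change in bond order that the two forming bonds have made and the charge on C5, all at the transition state. The two saddle points part on another measure: the synchronicity at the transition state of the substituted carbon at nitrogen path, 0.78, is smaller than that at the transition state of the substituted carbon at carbon path, 0.90. The charges on the atoms of the forming bonds also differ from path to path. One optimised structure carries N4 with a charge of -0.28 e at the transition state of the substituted carbon at carbon path, C7 with a charge of -0.14 e and C1 with a charge of -0.14 e. The other carries N4 with a charge of -0.30 e at the transition state of the substituted carbon at nitrogen path, C1 with a charge of -0.22 e and C7 with a charge of -0.04 e.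

The two products can be compared as well: the reaction energy in electronic energy between the separate, relaxed molecules of the two sides at ωB97M-V/def2-TZVP//B3LYP-D3(BJ)/def2-SVP in the gas phase on the substituted carbon at nitrogen path, -62.5 kcal/mol, is higher than that on the substituted carbon at carbon path, -64.7 kcal/mol. Last comes the pair of barriers from the method behind the geometries: the barrier in electronic energy above the separated molecules at B3LYP-D3(BJ)/def2-SVP in the gas phase on the substituted carbon at carbon path, -0.2 kcal/mol, is lower than that on the substituted carbon at nitrogen path, 1.1 kcal/mol.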